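`O=c1o[cH:2][cH:3][c:8](C(F)(F)F)[cH:9]1.CS[C:5]#[CH:7]`

Two new bonds have to be made here, C9-C5 and C2-C7, and you can read them straight from the reaction as drawn: `O=c1o[cH:2][cH:3][c:8](C(F)(F)F)[cH:9]1.CS[C:5]#[CH:7]>>CS[C:5]1=[CH:7][C@H:2]2OC(=O)[C@@H:9]1[C:8](C(F)(F)F)=[CH:3]2`. What has to be broken? Outright, nothing: no link between two atoms is lost, and the rest of the change is a shift of bond orders. The step drawn here, read from left to right, is a Diels-Alder reaction of a 2-pyrone with an alkyne.

Let us take the molecules in turn. What is the left-hand ring? It has six atoms: a carbonyl carbon, the ring oxygen, then C2, C3, C8 and C9, and C9 closes back onto the carbonyl carbon. C2 carries one hydrogen and is bonded directly to the ring oxygen. C3 carries one hydrogen and stands between C2 and C8. C8 bears the trifluoromethyl group. C9 carries one hydrogen and is bonded to the carbonyl carbon on one side and to C8 on the other.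

And the alkyne? It has two carbons, C5 and C7, joined by a triple bond. C5 bears a sulfur atom with a methyl group on it. C7 is the terminal carbon and carries one hydrogen.

Which atom goes to which? C9, the ring carbon between the carbonyl carbon and the carbon with the trifluoromethyl group, joins C5, the carbon with the sulfur. C2, the ring carbon on the oxygen, joins C7, the terminal carbon.

What happens to the other bonds? C8-C3 rises to a double bond. C9-C8 drops to a single bond, and so does C3-C2. The triple bond C5-C7 becomes a double bond, with the sulfur still on C5.

What do you have at the end? A bridged bicycle in which C2 and C9 are the two bridgeheads, each still carrying its hydrogen. Three bridges of two atoms join them: C7 and C5 with their double bond, C3 and C8 with theirs, and the ring oxygen with the carbonyl carbon. The trifluoromethyl group now stands on C8, a double-bond carbon bonded to the bridgehead C9, and the sulfur group stands on C5, which is bonded to that same bridgehead.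

How far a bond has come means the share that it has made of its change in Wiberg bond order between the path's two ends; energies are electronic, at B3LYP-D3(BJ)/def2-SVP, in the gas phase, counted from the complex of the two partners. The barrier comes to 23.8 kcal/mol, the reaction energy to -34.5 kcal/mol. The saddle point in numbers: C9-C5 2.46 Å (bond order 0.24) and C2-C7 2.09 Å (bond order 0.39). The 157 steps of its class, computed alike, have a median of 33% for how far the two forming bonds have come at the saddle point, and eight of ten lie between 31% and 35%; here it is 32% on the mean: this step lies at the lower edge of that span, within a point of its end. Halved at the median of their reaction energies, -31.9 kcal/mol, these steps show a median of 32% at the saddle points of the more downhill half and of 34% in the other half: in this class the bonds have come less far at the saddle points of the more downhill steps; this step is of the more downhill half. Its class beside two others computed alike, in the order of their median reaction energies; each gives that median and the median of how far the bonds have come at the saddle points: 127 steps of the kind a 1,2-shift of hydrogen in a singlet carbene: -55.2 kcal/mol, 48%; this step's own class, 157 steps: -31.9 kcal/mol, 33%; 72 steps of the kind a [2,3]-sigmatropic rearrangement of a propargylic sulfenate to an allenyl sulfoxide: +4.1 kcal/mol, 50%. Eight of ten or more of the steps of this step's class keep within 2 points of its median; allow for as much on a next step of the class; less far the more downhill that next step is. At the more reliable ωB97M-V/def2-TZVP the median reaction energy for the [2,3]-sigmatropic rearrangement of a propargylic sulfenate to an allenyl sulfoxide would be about -4 kcal/mol in place of +4.1 kcal/mol, so over half of the steps counted for it are downhill, not uphill.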